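`CC[S@@:8](=O)[O:1][CH2:6][C:9]#[C:5]c1cccc(C(F)(F)F)c1`

Five atoms make up the ring in which the bonds change at the transition state: S8, O1, C6, C9 and C5. The step as drawn is `CC[S@@:8](=O)[O:1][CH2:6][C:9]#[C:5]c1cccc(C(F)(F)F)c1>>CC[S:8](=O)(=[O:1])[C:5](c1cccc(C(F)(F)F)c1)=[C:9]=[CH2:6]`. As drawn, from left to right, this step is a [2,3] rearrangement of a propargyl sulfinate to an allenyl sulfone.

Let me read the drawing the way I read any scheme before planning a reaction. In the reactant, S8 carries an ethyl group, an oxygen drawn double, and O1. O1 is joined to the methylene carbon C6, C6 is joined to the alkyne carbon C9, and C5, the other alkyne carbon, carries a benzene ring with a trifluoromethyl group meta to the alkyne. In the product, S8 is bonded to C5, O1 is a second oxygen drawn double on sulfur, and C6 is the methylene end of the allene. So C5-S8 forms and C6-O1 breaks. Along the chain, C9-C6 rises to a double bond and C5-C9 drops to a double bond, and on sulfur O1-S8 rises to a double bond.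

That leaves me with plain questions. Does sulfur take hold of C5 while O1 is still firmly on C6, or does the oxygen leave C6 with sulfur still out of reach? Where on the path does the saddle point lie? What happens to the charge on sulfur and on C5? And what does the whole thing cost?

Start with the distances. For reference, the path has a C6-O1 distance of 1.43 Å at the reactant end of the path and a C5-S8 distance of 1.83 Å at the product end of the path. The optimised saddle point has C5-S8 at 1.93 Å and C6-O1 at 1.64 Å at the transition state. It has a single imaginary frequency of 209i cm-1. What moves in that mode? C6-O1 makes up 98% of the stretching of the two forming and breaking bonds in the imaginary mode, and C5-S8 makes up 2% of the stretching of the two forming and breaking bonds in the imaginary mode.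

Now to how far each bond has come. In what comes next, the bond orders are of Wiberg's kind, in the IAO basis and the charges are IAO charges, at B3LYP-D3(BJ)/def2-SVP. C5-S8 is further along than C6-O1 at the transition state. In figures, C5-S8 has covered 89% of the way to its product bond order at the transition state, and C6-O1 has covered 31% of the way to its product bond order. The saddle point carries a C5-S8 bond order of 0.63 and a C6-O1 bond order of 0.66. As for its place on the path, the saddle point is central, and on average the two forming and breaking bonds stand at 60% of their change in bond order at the transition state.

Now the charges. Sulfur starts the step with a charge of 1.22 e on S8 at the reactant end of the path and then has a charge of 1.67 e on S8 at the transition state. The carbon at the other end of the new bond shows a charge of -0.04 e on C5 at the reactant end of the path and then a charge of -0.21 e on C5 at the transition state.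

Now for the cost, the number I look for when choosing conditions. Unless something else is named, an energy here is a free energy (low modes after Grimme, 1 M) at ωB97M-V/def2-TZVP on geometries from B3LYP-D3(BJ)/def2-SVP in the gas phase and a barrier is counted from the reactant at its lowest located minimum. The climb comes out as a barrier of 27.3 kcal/mol at ωB97M-V/def2-TZVP//B3LYP-D3(BJ)/def2-SVP in the gas phase, in free energy (low modes after Grimme, 1 M), above the reactant at its lowest located minimum. And where does the step end? The path closes with a -11.6 kcal/mol reaction energy at ωB97M-V/def2-TZVP//B3LYP-D3(BJ)/def2-SVP in the gas phase, in free energy (low modes after Grimme, 1 M), between the reactant and the product, each at its lowest located minimum.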